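`[CH:7]#[CH:4].c1cncc([S:1][OH:9])c1>>c1cncc([S@:1]([CH:4]=[CH2:7])=[O:9])c1`

`[CH:7]#[CH:4].C[Si](C)(C)C[S:1][OH:9]>>C[Si](C)(C)C[S@@:1]([CH:4]=[CH2:7])=[O:9]`

Taken from left to right as drawn, each of the two reactions is a syn addition of a sulfenic acid to an alkyne over five centres, giving the vinyl sulfoxide.

In the 3-pyridyl member and the (trimethylsilyl)methyl member alike, the left-hand side holds two molecules: the alkyne, with C4 and C7 each bearing one hydrogen, and a sulfenic acid, in which S1 carries the hydroxyl group of O9 and H9 as well as one carbon substituent. The right-hand side holds one molecule, a vinyl sulfoxide, in which S1 is bonded to O9, to C4 and to that substituent, and the former H9 stands on C7. Two bonds are present on the right-hand side that are absent on the left-hand side: C4-S1, between sulfur and an alkyne carbon, and C7-H9, on the other alkyne carbon. One bond is gone: O9-H9. C7-C4 is drawn triple on the left-hand side and double on the right-hand side, and the sulfur-oxygen bond is drawn single on the left-hand side and double on the right-hand side. The one group that is changed is the substituent on S1. In the 3-pyridyl member it is a pyridine ring joined through a ring carbon; in the (trimethylsilyl)methyl member it is a methylene carbon bearing the silicon with its three methyl groups. On both sides of each reaction this group stands directly on S1, an atom whose bonds change.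

A reaction energy is, for both members, the difference between the separate, relaxed molecules of the two sides, left-hand side subtracted from right-hand side; neither kind of energy has structures of its own: structures and harmonic frequencies are those of B3LYP-D3(BJ)/def2-SVP; a difference of 1.0 kcal/mol or less is too close to call; above that, the lower reaction energy is the more negative or less positive one; what is compared throughout is the reaction energy at B3LYP-D3(BJ)/def2-SVP in the gas phase; the conditions behind a free energy are an ideal gas at 1 atm for each molecule, and 298.15 K; two molecules end as one in both reactions: translation and rotation are given up for vibration, a loss of entropy that the free energy counts and the electronic energy does not.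

The 3-pyridyl member has a reaction energy of -25.9 kcal/mol in electronic energy, the (trimethylsilyl)methyl member one of -30.0 kcal/mol: a difference of 4.1 kcal/mol, and the (trimethylsilyl)methyl member lies lower.

In free energy the reaction energy of the 3-pyridyl member is -12.8 kcal/mol and that of the (trimethylsilyl)methyl member -16.4 kcal/mol; the two differ by 3.6 kcal/mol, with the (trimethylsilyl)methyl member the lower.

The (trimethylsilyl)methyl member's reaction energy less the 3-pyridyl member's equals the energy of an exchange on paper, in which the (trimethylsilyl)methyl member's reaction runs forwards and the 3-pyridyl member's backwards.

As the kind of energy changes, the 3-pyridyl member's reaction energy shifts by +13.1 kcal/mol, the (trimethylsilyl)methyl member's by +13.6 kcal/mol; the difference was -4.1 kcal/mol and becomes -3.6 kcal/mol: a change of 0.5 kcal/mol.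

For this class the count runs over 279 pairs, which draw on 200 reactions: 0.4 kcal/mol is the median size of a difference's change, 14.5 kcal/mol that of a reaction energy's shift; in eight pairs out of ten the change is 0.7 kcal/mol or less; a lower member can be named in electronic energy in 191 pairs: in free energy the same member is lower in 178, the other in none, and the call is too close in 13; the pairs counted for the class include this pair.

Looking ahead to the next pair of this class, take the difference as it stands in electronic energy and use that value in free energy: eight pairs out of ten stay within 0.7 kcal/mol; of the 191 ranked pairs the ranking survives in 178; for a single reaction energy the median shift is 14.5 kcal/mol: at least twice a difference's 0.4 kcal/mol; agreement between the two settings is counted; the accuracy of the harmonic treatment is a separate matter.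

Held against that rule, this pair's difference changes by 0.5 kcal/mol, within the rule's 0.7 kcal/mol; and the (trimethylsilyl)methyl member keeps the lower reaction energy from electronic energy to free energy.

How often such an estimate holds was counted on some computed cases of the class; for further cases it may hold less often.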